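`C/[N:7]=[N+:6](\C)[N-:5]C.C1[CH:4]=[CH:1]1>>C[N:7]1[N:6](C)[N:5](C)[C@H:1]2C[C@@H:4]12`

`C/[N:7]=[N+:6](\C)[N-:5]C(=O)C(F)(F)F.C1[CH:4]=[CH:1]1>>C[N:7]1[N:6](C)[N:5](C(=O)C(F)(F)F)[C@H:1]2C[C@@H:4]12`

As drawn, from left to right, either reaction is a 1,3-dipolar cycloaddition of an azimine to an alkene.

The single change between the two structures is the group on N5: the methyl member carries a methyl group there, the trifluoroacetyl member a trifluoroacetyl group, whose carbonyl carbon is bonded directly to N5 and bears a trifluoromethyl group. The rest of the drawing is common to both members. The azimine is a chain of three nitrogen atoms, N7, N6 and N5. N7 carries a methyl group and is joined to N6 by a double bond; N6 carries another methyl group and the formal positive charge; N5 carries the formal negative charge. The alkene is cyclopropene, a three-membered ring in which C4 and C1 are joined by the double bond and are both bonded to a methylene group. In each member two bonds form, N7-C4 and N5-C1, and no bond is drawn as breaking. N7-N6 drops to a single bond, and so does C4-C1. The changed group therefore sits on an atom that gains a bond. Each product is bicyclic: a saturated five-membered ring of N7, N6, N5, C1 and C4 is fused to a cyclopropane ring through C4-C1, and N5 still carries its group.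

The barriers are given in electronic energy, in the gas phase; either member's barrier starts from the separated molecules; gaps of 1.0 kcal/mol or less are left uncalled; each structure is the one optimised at B3LYP-D3(BJ)/def2-SVP, whatever the level of its energy. The barriers at M06-2X/def2-TZVP are 12.6 kcal/mol for the methyl member and 5.2 kcal/mol for the trifluoroacetyl member: the two lie 7.4 kcal/mol apart, and the trifluoroacetyl member has the lower barrier. The methyl member comes to a barrier of 12.7 kcal/mol at ωB97M-V/def2-TZVP, the trifluoroacetyl member to one of 4.2 kcal/mol; the gap is 8.5 kcal/mol, and the lower barrier is the trifluoroacetyl member's. The methyl member's barrier moves by +0.1 kcal/mol from M06-2X/def2-TZVP to ωB97M-V/def2-TZVP, the trifluoroacetyl member's by -1.0 kcal/mol; the trifluoroacetyl member's barrier less the methyl member's makes a gap of -7.4 kcal/mol before the change and of -8.5 kcal/mol after, a move of 1.1 kcal/mol. For the 210 pairs counted in this class, which 168 reactions make up, barriers move by 0.5 kcal/mol in the median, gaps by 0.2 kcal/mol, each taken without its sign; in eight of ten pairs the gap moves by 0.5 kcal/mol at most; 139 of the pairs have a gap that is called at M06-2X/def2-TZVP: at ωB97M-V/def2-TZVP the order is kept in 128 of these, turned round in none and too close to call in 11; the class's count takes in this pair too. Where a further pair of the class comes in, the gap at M06-2X/def2-TZVP carries over to ωB97M-V/def2-TZVP as it is, within 0.5 kcal/mol in eight cases of ten; against a gap's 0.2 kcal/mol, a barrier's own median move is 0.5 kcal/mol: twice as much or more; these numbers leave aside how near either level comes to the truth. With 1.1 kcal/mol, the move of this pair's gap lies beyond the allowance of 0.5 kcal/mol; and the order stands: the lower barrier is the trifluoroacetyl member's at M06-2X/def2-TZVP and at ωB97M-V/def2-TZVP.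

How often such an estimate holds was counted on some computed cases of the class; for further cases it may hold less often.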